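Exam question: how high is the barrier of the step `N#C[C:9]#[N+:8][CH-:7][C:4](C(F)(F)F)=[CH2:5]>>N#C[C:9]1=[N:8][CH:7]=[C:4](C(F)(F)F)[CH2:5]1`, and how does the number depend on the way it is quoted?

The bond that has to be made is C9-C5, and no bond has to be broken outright. In the same step C7-C4 rises to a double bond, C4-C5 drops to a single bond and N8-C9 drops from a triple to a double bond. The reactant `[CH2:5]=[C:4]([CH-:7][N+:8]#[C:9]C#N)C(F)(F)F` is an open chain with a positive formal charge on N8 and a negative formal charge on C7; C5 is its methylene end, C4 bears the trifluoromethyl group and C9 bears the cyano group. The product `N#CC1=NC=C(C(F)(F)F)C1` is a neutral five-membered ring that carries both groups.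

As drawn, from left to right, this step is a 1,5-electrocyclisation of a C-vinyl nitrile ylide.

Three questions stay open. How high above the reactant does the saddle point lie? Does that height change when the same geometries are taken to other levels? And how much energy separates the minima at the two ends of the path?

One saddle point can carry several correct numbers. The count in use therefore has to be named. Unless something else is named, barriers are counted from the reactant at its lowest located minimum and given in electronic energy, in the gas phase, at ωB97M-V/def2-TZVP//B3LYP-D3(BJ)/def2-SVP. The closure of C9-C5 has a barrier that comes to 11.5 kcal/mol above the reactant at its lowest located minimum, in electronic energy at ωB97M-V/def2-TZVP//B3LYP-D3(BJ)/def2-SVP in the gas phase.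

Now the geometries stay fixed and the level of theory is varied. The barrier in electronic energy above the reactant at its lowest located minimum in the gas phase, always with the saddle point and the minima on both sides as optimised at B3LYP-D3(BJ)/def2-SVP, comes to 13.7 kcal/mol at B3LYP-D3(BJ)/def2-SVP, 13.5 kcal/mol at B3LYP/6-31G(d), 13.2 kcal/mol at PBE0-D3(BJ)/def2-SVP, 14.0 kcal/mol at ωB97X-D/def2-SVP and 11.5 kcal/mol at ωB97M-V/def2-TZVP.

Each of these values can also be set against the level that optimised the geometries. Three such comparisons are taken in turn. To begin, in electronic energy in the gas phase, the change from B3LYP-D3(BJ)/def2-SVP to B3LYP/6-31G(d)//B3LYP-D3(BJ)/def2-SVP moves the barrier, counted from the reactant at its lowest located minimum, by 0.2 kcal/mol: the two values count as about the same. Next, in electronic energy in the gas phase, the change from B3LYP-D3(BJ)/def2-SVP to PBE0-D3(BJ)/def2-SVP//B3LYP-D3(BJ)/def2-SVP moves the barrier, counted from the reactant at its lowest located minimum, by 0.5 kcal/mol: the two values count as about the same. Then, in electronic energy in the gas phase, the change from B3LYP-D3(BJ)/def2-SVP to ωB97X-D/def2-SVP//B3LYP-D3(BJ)/def2-SVP moves the barrier, counted from the reactant at its lowest located minimum, by 0.3 kcal/mol: the two values count as about the same.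

That leaves the question of where the step leads. The step has a -50.4 kcal/mol reaction energy between the minima at the two ends of the path, in electronic energy at ωB97M-V/def2-TZVP//B3LYP-D3(BJ)/def2-SVP in the gas phase. The path shows a -40.9 kcal/mol reaction energy between the minima at the two ends of the path, in electronic energy at B3LYP-D3(BJ)/def2-SVP in the gas phase.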